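Notes to self, structures first. Drawn for the methyl member, the reaction is `CC(C)(C)[N+:8](=[CH2:4])[O-:7].C[CH:6]=[CH2:5]>>CC(C)(C)[N:8]1[CH2:4][CH2:5][C@@H:6](C)[O:7]1`. The dipole is `[CH2:4]=[N+:8]([O-:7])C(C)(C)C`: C4 is a methylene end, N8 carries the tert-butyl group and the formal positive charge, and O7 carries the formal negative charge. The partner `[CH2:5]=[CH:6]C` has a bare methylene end at C5 and the methyl group on C6. The second member swaps only that group: `COC(=O)[CH:6]=[CH2:5]` has methoxycarbonyl on C6. C6 gains a bond, and the varied group stands directly on it. Two bonds form, C4-C5 and O7-C6, and the product ring holds five atoms. C4-N8 and C5-C6, both drawn double, each drop to a single bond.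

From the structures alone, the forecaster reasoned that reactivity would hang mainly on how easily the alkene accepts electron density. It thought the methyl group would be a weak donor doing little to the alkene's empty orbital. The forecaster expected the ester group to lower that empty orbital substantially. The ester should also stabilize a partial charge developing at C6. The forecaster concluded that the methoxycarbonyl member would have the lower barrier, and it guessed a size for the gap.

Energies are given in electronic energy at ωB97M-V/def2-TZVP//B3LYP-D3(BJ)/def2-SVP in the gas phase and a barrier is counted from the separated molecules, unless something else is named. On the direction of the effect, the blind forecast that the methoxycarbonyl member would have the lower barrier holds: the barrier in electronic energy above the separated molecules at ωB97M-V/def2-TZVP//B3LYP-D3(BJ)/def2-SVP in the gas phase for the methyl member, 11.9 kcal/mol, is higher than that for the methoxycarbonyl member, 7.7 kcal/mol. In the calculation, the barrier in electronic energy above the separated molecules at ωB97M-V/def2-TZVP//B3LYP-D3(BJ)/def2-SVP in the gas phase of the methoxycarbonyl member lies 4.2 kcal/mol below that of the methyl member. The blind forecast of 4.0 kcal/mol for the gap by which the methoxycarbonyl member would lie below the other, both barriers taken in electronic energy above the separated molecules at ωB97M-V/def2-TZVP//B3LYP-D3(BJ)/def2-SVP in the gas phase, came out 0.2 kcal/mol too small, which counts as a hit.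

Now each transition state, bond by bond. Bond orders are Wiberg bond orders in the IAO basis, at B3LYP-D3(BJ)/def2-SVP. The varied group sits on C6. The bond to look at next is O7-C6, closing at that very carbon. O7-C6 at the transition state of the methoxycarbonyl member, 2.28 Å, is longer than that bond at the transition state of the methyl member, 2.16 Å. Then the other end of the alkene, where C5 meets C4. C4-C5 at the transition state of the methyl member, 2.13 Å, is longer than that bond at the transition state of the methoxycarbonyl member, 1.99 Å.

How far have the two forming bonds come between them? The mean share of their change in bond order that the two forming bonds have made at the transition state of the methyl member, 39%, and that at the transition state of the methoxycarbonyl member, 40%, are about the same. At the transition state of the methoxycarbonyl member, O7-C6 is less advanced than C4-C5. And how evenly do they change? The synchronicity at the transition state of the methyl member, 0.90, is larger than that at the transition state of the methoxycarbonyl member, 0.74. As for the position on the path, the transition state is early in both members.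

The path ends at the rings `C[C@@H]1CCN(C(C)(C)C)O1` and `COC(=O)[C@@H]1CCN(C(C)(C)C)O1`, and for that end point the reaction energy in electronic energy between the separate, relaxed molecules of the two sides at ωB97M-V/def2-TZVP//B3LYP-D3(BJ)/def2-SVP in the gas phase for the methyl member, -35.9 kcal/mol, is lower than that for the methoxycarbonyl member, -31.5 kcal/mol. One more pair of barriers: the barrier in electronic energy above the separated molecules at B3LYP-D3(BJ)/def2-SVP in the gas phase for the methoxycarbonyl member, 1.6 kcal/mol, is lower than that for the methyl member, 6.9 kcal/mol.

Does the O7-C6 distance at the transition state go along with the barrier here?

In this pair the lower barrier in electronic energy above the separated molecules at ωB97M-V/def2-TZVP//B3LYP-D3(BJ)/def2-SVP in the gas phase goes with the longer O7-C6 distance at the transition state.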